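Notes to self on the formyl shift `C[C:6](C)=[CH:4][N:7](N)[CH:5]=O>>C[C:6](C)([CH:5]=O)/[CH:4]=[N:7]\N`. What the forecaster could see: the two drawn structures, the bonds that change, the level and the medium. What it could not see: any energy, any length, any bond order from the calculation.

The drawn structures first. In `C[C:6](C)=[CH:4][N:7](N)[CH:5]=O` the formyl carbon C5 hangs on N7, which also carries an amino group and the alkenyl carbon C4. C4 is doubly bonded to C6, and C6 bears two methyl groups. In `C[C:6](C)([CH:5]=O)/[CH:4]=[N:7]\N` the formyl group stands on C6, which now has four carbon neighbours. C6-C5 forms. N7-C5 breaks. C6-C4 drops to a single bond, and N7-C4 rises to a double bond. The reacting atoms C5, N7, C4 and C6 close a ring of four at the transition state.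

Now the forecast, retold. The forecaster reasoned that no outside partner takes part, so the shift would have to go through a compact cyclic arrangement with C5 bridged between N7 and C6. It thought the two methyl groups and the amino group should push electron density toward C6 and help the attack on the formyl carbon. It also expected the making of a quaternary carbon inside so tight a ring to add to the cost. The forecaster argued that the amino group would at the same time stabilise the amide linkage that has to be given up. The formyl group was thought to be the smallest acyl migrant possible, which in the forecaster's view should keep the bridged geometry reachable. From all this the forecaster concluded that the barrier would be that of a unimolecular acyl shift through a small ring. On geometry, the forecaster pictured C5 roughly midway. It expected the new bond to C6 to be on the long side because a quaternary centre is being created, and it expected the amide bond to be stretched beyond its normal length. With both bonds partly changed, the forecaster judged that the transition state should be central.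

On to the calculation, geometry before energy. For reference, the optimised reactant has N7-C5 at 1.38 Å at the reactant end of the path, and on the other side the migrated group ends up with C6-C5 at 1.52 Å at the product end of the path. At the saddle point the new bond appears as C6-C5 at 2.31 Å at the transition state. On that distance, the forecast of 2.15 Å for C6-C5 was 0.16 Å too short. The bond being given up is found as N7-C5 at 2.07 Å. The forecast of 1.95 Å for N7-C5 was 0.12 Å too short, which counts as a hit.

Next question: how far along is each bond in terms of electrons? A convention to fix for these notes: by bond order is meant the Wiberg bond order in the IAO basis, by charge the IAO charge, at B3LYP-D3(BJ)/def2-SVP. The saddle point has C6-C5 with a bond order of 0.24 at the transition state and N7-C5 with a bond order of 0.30. The two bonds of the backbone show up as N7-C4 with a bond order of 1.12 and C6-C4 with a bond order of 1.19. In terms of progress, C6-C5 has made 22% of its change in bond order, while N7-C5 has made 76% of its change in bond order. For the pair, the two forming and breaking bonds have made 49% of their change in bond order on average. Regarding where the saddle point lies on the path, the blind forecast that the transition state would be central holds: the transition state is central. As for the sequence, along the path N7-C5 changes before C6-C5, and the path runs in one stage.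

Charges, each next to its reactant value. The migrating carbon carries 0.28 e on C5 at the reactant end of the path and 0.21 e on C5 at the transition state. The nitrogen it departs from carries -0.06 e on N7 at the reactant end of the path and -0.22 e on N7 at the transition state.

Finally the energies. Convention: barriers are counted from the minimum at the reactant end of the path; unless something else is named they are given in electronic energy, in the gas phase, at ωB97M-V/def2-TZVP//B3LYP-D3(BJ)/def2-SVP. Between the two ends the calculation gives a 6.6 kcal/mol reaction energy in electronic energy between the minima at the two ends of the path at ωB97M-V/def2-TZVP//B3LYP-D3(BJ)/def2-SVP in the gas phase. The climb to the four-membered saddle point comes out as a 73.1 kcal/mol barrier in electronic energy above the minimum at the reactant end of the path at ωB97M-V/def2-TZVP//B3LYP-D3(BJ)/def2-SVP in the gas phase. For the height, the blind forecast of 37.0 kcal/mol for the barrier in electronic energy above the minimum at the reactant end of the path at ωB97M-V/def2-TZVP//B3LYP-D3(BJ)/def2-SVP in the gas phase was 36.1 kcal/mol too low.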